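`C1C[CH2:1][O:4][CH2:5][CH:8]=[CH:6]1`

A: Begin with the ring in which the bonds change. Six atoms make it up: H1, C1, O4, C5, C8 and C6. The reaction as drawn is `C1C[CH2:1][O:4][CH2:5][CH:8]=[CH:6]1>>C(C[CH:1]=[O:4])[CH2:6][CH:8]=[CH2:5]`.

B: Walk me round that ring. What is bonded to what in the reactant?

A: C1 carries H1 and is bonded to O4. O4 is bonded to C5, C5 is bonded to C8, and C8 is joined to C6 by the double bond. Two methylene groups link C6 back to C1, and they stand outside the ring of six. The molecule as drawn is a seven-membered ring with one oxygen in it.

B: And in the product?

A: The seven-membered ring is gone. An open chain of six carbons remains, with a carbon-oxygen double bond at C1 on one end and the carbon-carbon double bond C5-C8 on the other.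

B: So which bonds change?

A: All six bonds of the ring. C6-H1 forms. C1-H1 breaks, and O4-C5 breaks. C1-O4 rises to a double bond, C5-C8 rises to a double bond, and C8-C6 drops to a single bond.

B: One bond forms and two break, and H1 passes from C1 to C6. That leaves three things open. How high is the barrier? Where along the path does the transition state lie? And do the bonds change together or one after the other?

A: Then we follow the path from the reactant end. For the energies, barriers are counted from the minimum at the reactant end of the path; unless something else is named they are given in electronic energy, in the gas phase, at B3LYP-D3(BJ)/def2-SVP. For the bonds, charges are IAO charges and bond orders are Wiberg bond orders in the IAO basis.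

B: What do I look at on the climb?

A: Look at H1 between C1 and C6, and at O4-C5: at 28% of the stretch of the path in which the bonds change the electronic energy at B3LYP-D3(BJ)/def2-SVP in the gas phase is 36.9 kcal/mol above the minimum at the reactant end of the path, with C6-H1 at 1.90 Å (bond order 0.06), C1-H1 at 1.12 Å (0.86), O4-C5 at 1.83 Å (0.73).

B: Now the top of the pass. Where does it lie?

A: The transition state comes at 56% of the stretch of the path in which the bonds change, and judged by how far the bond changes have come, the transition state is central.

B: And how high is it?

A: For the climb to the transition state there is a barrier in electronic energy above the minimum at the reactant end of the path at B3LYP-D3(BJ)/def2-SVP in the gas phase that comes to 51.6 kcal/mol. Beside it stands a barrier in electronic energy above the minimum at the reactant end of the path at ωB97M-V/def2-TZVP//B3LYP-D3(BJ)/def2-SVP in the gas phase that comes to 55.8 kcal/mol.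

B: Do the three bonds to H1 and O4 change together or one after the other?

A: Take each bond on its own: C6-H1 is half changed at 59% of the stretch of the path in which the bonds change, C1-H1 is half changed at 57% of that stretch, and O4-C5 is half changed at 50% of that stretch.

B: How many stages does the path have?

A: The path runs in one stage.

B: Now beyond the transition state. Where do C6-H1, C1-H1 and O4-C5 stand there?

A: At 98% of the stretch of the path in which the bonds change the electronic energy at B3LYP-D3(BJ)/def2-SVP in the gas phase is 24.5 kcal/mol above the minimum at the reactant end of the path, with C6-H1 at 1.12 Å (bond order 0.88), C1-H1 at 2.01 Å (0.04), O4-C5 at 2.24 Å (0.07). The point at 98% of that stretch is not the path's end: its energy stands 24.0 kcal/mol above the minimum at the product end of the path. The calculation gives a reaction energy of 0.5 kcal/mol in electronic energy between the minima at the two ends of the path at B3LYP-D3(BJ)/def2-SVP in the gas phase.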